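Which bonds change in this step, and which atoms do they join?

Start from the drawing, `C[N+:2](C)(C)[N-:3][C:6](=[O:7])[c:1]1cccc(C#N)c1>>C[N:2](C)C.N#Cc1ccc[c:1]([N:3]=[C:6]=[O:7])c1`, and read what sits on the reacting atoms. N2 carries three methyl groups and a positive formal charge. N3, bonded to N2, carries a negative formal charge. C6 is a carbonyl carbon: it bears O7 and stands between N3 and C1. C1 belongs to a benzene ring, and a cyano group stands on the ring carbon meta to C1.

As drawn, from left to right, this step is a Curtius-type rearrangement of an N-acyl aminimide, the carbon group passing from the acyl carbon to nitrogen as the tertiary amine leaves.

Now to your question. The reactant, `C[N+:2](C)(C)[N-:3][C:6](=[O:7])[c:1]1cccc(C#N)c1`, is one neutral molecule with its two opposite formal charges on neighbouring nitrogens, and it gives two molecules. One is trimethylamine, `C[N:2](C)C`, which contains N2. The other is an aryl isocyanate, `N#Cc1ccc[c:1]([N:3]=[C:6]=[O:7])c1`, in which a chain runs from the ring carbon C1 to N3, on to C6 and out to O7. Neither product carries a formal charge.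

Of the bonds drawn as made or broken, one forms and two break. C1-N3 forms, a new bond that puts nitrogen on the ring carbon where the carbonyl carbon stood. C1-C6 breaks, and C6 is no longer attached to the ring. N3-N2 breaks, and this separates the amine from the rest of the molecule. C6-N3 rises to a double bond, one of the two double bonds at C6 in the isocyanate.

Every barrier here is an electronic energy at B3LYP-D3(BJ)/def2-SVP; the zero of every barrier is the reactant at its lowest located minimum; a solvent model enters by single points alone, on the geometries optimised in the gas phase. For this step the calculation gives a barrier of 41.8 kcal/mol in a conductor-like polarizable continuum model of acetonitrile and of 41.5 kcal/mol in the SMD (solvation model based on density) continuum model of acetonitrile; the shift with the change of model is -0.3 kcal/mol. Across the 33 steps counted in this class, the median of the shifts is -0.3 kcal/mol, and -0.4 kcal/mol to -0.1 kcal/mol is the span of eight in ten; this step belongs to those counted and lies within that span. Where a further step of this class comes in, the barrier in the conductor-like model of acetonitrile less 0.3 kcal/mol serves as the estimate of the one in the SMD model of acetonitrile; the margin that goes with the estimate is 0.2 kcal/mol, the farthest that the span runs from its median; such a margin leaves each model's own error aside; at 0.2 kcal/mol the margin is over half of the median's 0.3 kcal/mol: the rule says which way the barrier shifts rather than how far. For the step at hand, 41.8 kcal/mol less 0.3 kcal/mol gives 41.5 kcal/mol, the very value computed in the SMD model of acetonitrile, to the tenth; the barrier in the conductor-like model of acetonitrile, left as it is, lies 0.3 kcal/mol from the value computed in the SMD model of acetonitrile.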